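Which bonds have to be made and broken in `O=[C:8]([CH:3]=[N+:7]=[N-:1])[CH2:4]F>>[N:1]#[N:7].O=[C:8]=[CH:3][CH2:4]F`, and what barrier does this step carry?

As drawn, from left to right, this step is a Wolff rearrangement.

One bond has to be made, C4-C3, and two have to be broken, C4-C8 and C3-N7. Two further bonds change their order in the same step: C8-C3 rises to a double bond and N7-N1 rises to a triple bond.

The reactant, `O=[C:8]([CH:3]=[N+:7]=[N-:1])[CH2:4]F`, is one open-chain molecule with no ring. C8 is its carbonyl carbon, which bears the doubly bound oxygen and two carbon neighbours, C3 and C4. C3 bears one hydrogen and is the carbon end of a diazo group: C3 is double-bonded to N7, and N7 is double-bonded to the terminal N1. As drawn, N7 carries a formal positive charge and N1 a formal negative charge, and the molecule as a whole is neutral. C4 is a methylene carbon that bears two hydrogens and the fluorine atom, and a single bond joins it to C8. The fluorine atom is bonded to C4 alone and the oxygen to C8 alone, and neither atom has a bond that is made or broken here.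

One molecule enters and two leave. The pair N1 and N7 leaves as dinitrogen, `N#N`, with no formal charge on either atom. The second product, `O=[C:8]=[CH:3][CH2:4]F`, is a ketene. The new bond C4-C3 puts the fluoromethyl group on C3, which keeps its hydrogen, and C8 now bears two neighbours, the oxygen and C3, with a double bond to each.

In this class one molecule passes through the saddle point; level, geometries and harmonic frequencies: B3LYP-D3(BJ)/def2-SVP; an ideal gas, 298.15 K, 1 atm; barriers count from the reactant at its lowest located minimum.

The Gibbs free energy of activation is the electronic barrier plus the changes in zero-point energy and thermal enthalpy, plus the entropy term, which is minus the temperature times the change in entropy.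

This reaction's barrier: 46.9 kcal/mol in electronic energy, 43.0 kcal/mol in free energy; the correction is -3.9 kcal/mol.

By itself the entropy term is -1.1 kcal/mol: on one molecule's way to the saddle point, translation and nearly all rotation stay as they were.

Over 104 counted reactions of the class: a median of -4.9 kcal/mol, -5.6 kcal/mol to -3.6 kcal/mol for four in five; here it lies inside that range.

For a further reaction of the class: its electronic barrier less 4.9 kcal/mol, margin 1.3 kcal/mol: enough in at least four of five counted reactions.

What the median correction gives here, 42.0 kcal/mol, misses the computed 43.0 kcal/mol by 1.0 kcal/mol: inside the margin. With the geometries unchanged, a better level, ωB97M-V/def2-TZVP, gives this step an electronic barrier of 36.7 kcal/mol.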